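What sits on the reacting atoms of `O=S(=O)(c1ccccc1)[CH:3]=[N+:8]=[N-:5].C/[CH:9]=[CH:2]\C=O>>C[C@H:9]1[C@H:3](S(=O)(=O)c2ccccc2)[N:8]=[N:5][C@H:2]1C=O`? C3 carries the phenylsulfonyl group and is bound to N8, which leads on to the terminal N5. On the alkene, C9 carries a methyl group and its neighbour C2 carries the aldehyde group. The step drawn here, read from left to right, is a 1,3-dipolar cycloaddition of a diazo compound to an alkene. Two bonds form, C3-C9 and N5-C2, while C9-C2 and C3-N8 each drop to a single bond, and the product holds a five-membered ring.

How high should the climb be? The forecaster reasoned that the phenylsulfonyl group would draw electron density from the dipole and raise the barrier. The methyl group on C9 was thought to resist the approach of C3. The aldehyde group should keep its conjugation with the alkene and partly offset these penalties. The reaction energy should be negative, since two pi bonds would be exchanged for two sigma bonds and a stable ring would form. The forecaster reasoned that lost conjugation and a cost in the new ring would trim that gain slightly.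

Before any figure, the terms need fixing: energies are given in electronic energy at ωB97M-V/def2-TZVP//B3LYP-D3(BJ)/def2-SVP in the gas phase, unless something else is named, and a barrier is counted from the separated molecules. The saddle point has a barrier in electronic energy above the separated molecules at ωB97M-V/def2-TZVP//B3LYP-D3(BJ)/def2-SVP in the gas phase that comes to 11.9 kcal/mol. The blind forecast of 17.0 kcal/mol for the barrier in electronic energy above the separated molecules at ωB97M-V/def2-TZVP//B3LYP-D3(BJ)/def2-SVP in the gas phase came out 5.1 kcal/mol too high.

Is that bare figure the whole cost? Zero-point energy is the energy of vibration that a molecule keeps even in its lowest state. Counted with it, the step shows a barrier in electronic energy with zero-point energy above the separated molecules at ωB97M-V/def2-TZVP//B3LYP-D3(BJ)/def2-SVP in the gas phase that comes to 13.4 kcal/mol. Next comes a barrier in enthalpy above the separated molecules at ωB97M-V/def2-TZVP//B3LYP-D3(BJ)/def2-SVP in the gas phase that comes to 12.8 kcal/mol. Free energy then brings a barrier in free energy (harmonic, 1 atm) above the separated molecules at ωB97M-V/def2-TZVP//B3LYP-D3(BJ)/def2-SVP in the gas phase that comes to 26.5 kcal/mol. What of the low modes? Their treatment gives a barrier in free energy (low modes after Grimme, 1 atm) above the separated molecules at ωB97M-V/def2-TZVP//B3LYP-D3(BJ)/def2-SVP in the gas phase that comes to 27.5 kcal/mol. The standard state remains, and there the calculation has a barrier in free energy (harmonic, 1 M) above the separated molecules at ωB97M-V/def2-TZVP//B3LYP-D3(BJ)/def2-SVP in the gas phase that comes to 24.6 kcal/mol beside a barrier in free energy (low modes after Grimme, 1 M) above the separated molecules at ωB97M-V/def2-TZVP//B3LYP-D3(BJ)/def2-SVP in the gas phase that comes to 25.6 kcal/mol.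

And the same structures at other levels? On the geometries optimised at B3LYP-D3(BJ)/def2-SVP, the saddle point's and those of the minima on both sides, the barrier in electronic energy above the separated molecules in the gas phase comes to 5.7 kcal/mol at B3LYP-D3(BJ)/def2-SVP, 9.2 kcal/mol at M06-2X/6-311+G(d,p), 14.2 kcal/mol at ωB97X-D/def2-TZVP and 11.9 kcal/mol at ωB97M-V/def2-TZVP. How large is each shift away from the geometry's own level? Set against B3LYP-D3(BJ)/def2-SVP, M06-2X/6-311+G(d,p)//B3LYP-D3(BJ)/def2-SVP raises the barrier, counted from the separated molecules, by 3.5 kcal/mol, both in electronic energy in the gas phase. Likewise, set against B3LYP-D3(BJ)/def2-SVP, ωB97X-D/def2-TZVP//B3LYP-D3(BJ)/def2-SVP raises the barrier, counted from the separated molecules, by 8.5 kcal/mol, both in electronic energy in the gas phase.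

Where does the step lead? The path shows a reaction energy in electronic energy between the minima at the two ends of the path at ωB97M-V/def2-TZVP//B3LYP-D3(BJ)/def2-SVP in the gas phase that comes to -30.0 kcal/mol. The step also has a reaction energy in electronic energy between the minima at the two ends of the path at B3LYP-D3(BJ)/def2-SVP in the gas phase that comes to -22.8 kcal/mol. The molecules show a reaction energy in electronic energy between the separate, relaxed molecules of the two sides at ωB97M-V/def2-TZVP//B3LYP-D3(BJ)/def2-SVP in the gas phase that comes to -37.0 kcal/mol. The blind forecast of -33.0 kcal/mol for the reaction energy in electronic energy between the separate, relaxed molecules of the two sides at ωB97M-V/def2-TZVP//B3LYP-D3(BJ)/def2-SVP in the gas phase came out 4.0 kcal/mol too high.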